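Let's begin with what the forecaster could see: the structures, the bonds that change, the level and the medium. Every number of the calculation was hidden from it. You start where it started, with the reaction as drawn: `C=[CH:1]C.[H]/N=[C:3](\N)[N:2](C)C>>C[NH:2]C.[H]/N=[C:3](\N)[C:1](=C)C`. Partner A is `C=[CH:1]C`, which bears C1 and H1, and partner B is `[H]/N=[C:3](\N)[N:2](C)C`, which bears N2 and C3.

What can you read off the drawing? In partner A, C1 is the internal carbon of the double bond, and it carries H1 and a methyl group. In partner B, C3 carries three nitrogens: one with a double bond and a hydrogen, one amino nitrogen, and N2, which bears two methyl groups. Now the changes. C3-C1 forms and N2-H1 forms, while C1-H1 breaks and N2-C3 breaks. On the product side, C1 keeps its double bond and its methyl group, and N2 ends up holding the former H1. The reacting atoms C1, H1, N2 and C3 make a ring of four atoms at the transition state.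

What would someone conclude with only this much in hand? The forecaster reasoned that a four-centre exchange between neutral partners would be costly. It thought that the hydrogen would have to migrate between two atoms of quite different character with little electrostatic help. The forecaster argued that the hydrogen on C1 would be strongly held. It expected the lone pair of N2 to reinforce the N2-C3 bond, and it thought that breaking this bond would throw that stabilization away. The forecaster judged that the cyclic arrangement would govern the barrier. Bond making and bond breaking should balance, so the transition state should stand roughly midway. C1-H1 should be stretched past its normal length, and N2-C3 should be loosened but still intact.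

Now to the calculation and its energies: what follows is electronic energy at ωB97M-V/def2-TZVP on geometries from B3LYP-D3(BJ)/def2-SVP in the gas phase wherever nothing else is named, with each barrier counted from the separated molecules. Set the two sides of the reaction against each other and you get a reaction energy of 2.4 kcal/mol in electronic energy between the separate, relaxed molecules of the two sides at ωB97M-V/def2-TZVP//B3LYP-D3(BJ)/def2-SVP in the gas phase. How high is the climb between them? Keeping the structures of the saddle point and of the minima on both sides as B3LYP-D3(BJ)/def2-SVP gave them, the barrier in electronic energy above the separated molecules in the gas phase is 68.6 kcal/mol at B3LYP-D3(BJ)/def2-SVP, 72.7 kcal/mol at M06-2X/def2-TZVP and 71.9 kcal/mol at ωB97M-V/def2-TZVP. The blind forecast of 70.0 kcal/mol for the barrier in electronic energy above the separated molecules at ωB97M-V/def2-TZVP//B3LYP-D3(BJ)/def2-SVP in the gas phase was 1.9 kcal/mol too low, which counts as a hit.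

What does the saddle point look like? It has a single imaginary frequency of 562i cm-1, and C1-H1 makes up 79% of the stretching of the four forming and breaking bonds in the imaginary mode. Take the bond that holds H1 in partner A: the optimised structures show C1-H1 at 1.10 Å at the reactant end of the path and C1-H1 at 1.88 Å at the transition state. The forecast of 1.40 Å for C1-H1 was 0.48 Å too short. Turn to the other breaking bond, where you find N2-C3 at 1.39 Å at the reactant end of the path and N2-C3 at 1.54 Å at the transition state. The forecast of 1.90 Å for N2-C3 was 0.36 Å too long. The forming bonds come next, with C3-C1 at 2.34 Å and N2-H1 at 1.07 Å. For comparison, the finished molecules have C3-C1 at 1.50 Å at the product end of the path and N2-H1 at 1.02 Å.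

Which way does charge run? The bond orders are of Wiberg's kind, in the IAO basis and the charges are IAO charges, at B3LYP-D3(BJ)/def2-SVP. Partner B has given up 0.25 e of charge at the transition state, and partner A has taken up 0.25 e of charge at the transition state. Among the frontier orbitals, the gap from the HOMO of partner A to the LUMO of partner B at B3LYP-D3(BJ)/def2-SVP, 8.1 eV, is larger than the gap from the HOMO of partner B to the LUMO of partner A at B3LYP-D3(BJ)/def2-SVP, 6.2 eV. The reacting carbon of partner A shows C1 with a charge of -0.09 e at the reactant end of the path and C1 with a charge of -0.32 e at the transition state. The migrating hydrogen shows H1 with a charge of 0.13 e at the reactant end of the path and H1 with a charge of 0.28 e at the transition state.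

How far has each bond come at the saddle point? Begin with the two bonds to H1: C1-H1 stands at 86% of its change in bond order, and N2-H1 stands at 76% of its change in bond order. Along the path C1-H1 and N2-H1 change together. Then take the two bonds at C3: C3-C1 stands at 26% of its change in bond order at the transition state, and N2-C3 stands at 28% of its change in bond order. The path has a single stage. The four forming and breaking bonds have made 54% of their change in bond order on average at the transition state. The blind forecast that the transition state would be central holds: the transition state is central.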